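A: Both molecules are bridged lactones, `CN(C)C(=O)[C@]1(C)C[C@@H:4]2[CH:2]=[CH:8][C@H:6]1[O:5][C:9]2=O` and `C[C@]1(c2ccc(F)cc2)C[C@H:4]2[CH:2]=[CH:8][C@@H:6]1[O:5][C:9]2=O`. In each, the ring oxygen O5 sits on C6 and the carbonyl carbon C9 sits on C4. A quaternary carbon next to C6 carries a methyl group and the group that was changed: dimethylcarbamoyl in one member, 4-fluorophenyl in the other.

B: Does the change stand on a reacting atom?

A: It stands one bond away from C6. C4-C9 breaks, C6-O5 breaks, carbon dioxide leaves and a cyclohexadiene remains.

B: What would one expect from the structures alone?

A: The forecaster reasoned that positive character would gather at C6 in the transition state. It expected the 4-fluorophenyl group to lend electron density to that centre. It expected the dimethylcarbamoyl group to pull density away from C6 and raise the energy of a polarized transition state. The forecaster concluded that the 4-fluorophenyl member would have the lower barrier and guessed a size for the gap. The level is ωB97M-V/def2-TZVP//B3LYP-D3(BJ)/def2-SVP in the gas phase and the energies are given in electronic energy, unless something else is named; a barrier is counted from the reactant at its lowest located minimum. The blind forecast that the 4-fluorophenyl member would have the lower barrier holds: the barrier in electronic energy above the reactant at its lowest located minimum at ωB97M-V/def2-TZVP//B3LYP-D3(BJ)/def2-SVP in the gas phase for the dimethylcarbamoyl member, 42.8 kcal/mol, is higher than that for the 4-fluorophenyl member, 39.2 kcal/mol. The barrier in electronic energy above the reactant at its lowest located minimum at ωB97M-V/def2-TZVP//B3LYP-D3(BJ)/def2-SVP in the gas phase of the 4-fluorophenyl member lies 3.6 kcal/mol below that of the dimethylcarbamoyl member. On the size of that gap, the blind forecast of 1.5 kcal/mol for the gap by which the 4-fluorophenyl member would lie below the other, both barriers taken in electronic energy above the reactant at its lowest located minimum at ωB97M-V/def2-TZVP//B3LYP-D3(BJ)/def2-SVP in the gas phase, came out 2.1 kcal/mol too small.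

B: Now the transition states. The changed group stands next to C6, at one end of C6-O5. What does the calculation have for that bond in each member?

A: By bond order is meant the Wiberg bond order in the IAO basis, by charge the IAO charge, at B3LYP-D3(BJ)/def2-SVP. C6-O5 is further along than C4-C9 at the transition state of the dimethylcarbamoyl member. C6-O5 is further along than C4-C9 at the transition state of the 4-fluorophenyl member.

B: And the charge on C6 itself?

A: The computed saddle points show C6 with a charge of 0.04 e at the transition state of the dimethylcarbamoyl member and C6 with a charge of 0.06 e at the transition state of the 4-fluorophenyl member.

B: What about the other reacting atoms, and how evenly the two bonds break?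

A: The two members are about the same in the mean share of their change in bond order that the two breaking bonds have made, the charge on C4, the charge on O5, the charge on C9 and the synchronicity, all at the transition state. The transition state is central in both members.

B: Where does the step end, once carbon dioxide and the diene have separated?

A: The reaction energy in electronic energy between the separate, relaxed molecules of the two sides at ωB97M-V/def2-TZVP//B3LYP-D3(BJ)/def2-SVP in the gas phase for the 4-fluorophenyl member, -2.8 kcal/mol, is lower than that for the dimethylcarbamoyl member, -0.5 kcal/mol.

B: And the barriers at the level used for the geometries?

A: The barrier in electronic energy above the reactant at its lowest located minimum at B3LYP-D3(BJ)/def2-SVP in the gas phase for the 4-fluorophenyl member, 31.9 kcal/mol, is lower than that for the dimethylcarbamoyl member, 34.6 kcal/mol.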